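The bonds that have to break in `COC(=O)[C:8]1=[C:6](c2ccccc2Cl)[C@H:4]2O[C@@H:1]1[CH:3]=[CH:5]2>>COC(=O)[c:8]1[c:6](-c2ccccc2Cl)[cH:4]o[cH:1]1.[CH:5]#[CH:3]` are C4-C5 and C1-C3. The step drawn here, read from left to right, is a retro-Diels-Alder loss of an alkyne from a 7-oxanorbornadiene to a furan.

One molecule stands on the left and two stand on the right. The reactant `COC(=O)[C:8]1=[C:6](c2ccccc2Cl)[C@@H:4]2[CH:5]=[CH:3][C@H:1]1O2` is a bicycle with two bridgehead carbons, C1 and C4, each carrying one hydrogen and each a stereocentre as drawn. Three bridges link these carbons: a single oxygen atom, the two-carbon bridge C3-C5 with its double bond, and the two-carbon bridge C6-C8 with its double bond. C3 and C5 each carry one hydrogen. C8 is bonded to C1 and carries the methyl ester group. C6 is bonded to C4 and carries the ortho-chlorophenyl group.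

Cutting the two bonds frees the hydrogen-bearing bridge as acetylene, `[CH:5]#[CH:3]`, with one hydrogen on each carbon. C3-C5, a double bond in the reactant, is a triple bond in this product. What remains is a five-membered ring of four carbons and the oxygen, the furan `COC(=O)[c:8]1[cH:1]o[cH:4][c:6]1-c1ccccc1Cl`. In this ring C4-C6 rises to a double bond. C8-C1 rises to a double bond as well, and C6-C8 drops to a single bond. The ester and the ortho-chlorophenyl group stand on neighbouring ring carbons of the furan, which has no stereocentre. Every bond of the two products joins atoms that were already bonded in the reactant.

The class is one in which one molecule becomes two; both reaction energies are differences between the separate, relaxed molecules of the two sides, product side less reactant side; everything here is at B3LYP-D3(BJ)/def2-SVP in the gas phase, the geometries and harmonic frequencies too. This step's reaction energy is 17.2 kcal/mol in electronic energy and 12.9 kcal/mol with zero-point energy: a correction of -4.3 kcal/mol. Every vibration keeps some energy even at absolute zero, its zero-point energy; one molecule ends as two, so some vibrations have turned into free motion, and the product side holds less zero-point energy. Taking every class together, over 8,144 computed steps in which one molecule becomes two, none larger than 24 non-hydrogen atoms, around a median of -3.8 kcal/mol, four in five of the corrections lie from -5.0 kcal/mol to -2.4 kcal/mol; for a step whose class is not counted, that gives: electronic reaction energy less 3.8 kcal/mol, margin 1.4 kcal/mol. Counting this class alone, 242 steps give a median correction of -3.8 kcal/mol, four in five between -4.4 kcal/mol and -3.0 kcal/mol; this step lies inside that range. To estimate the reaction energy with zero-point energy of a further step of this class, take 3.8 kcal/mol off its electronic reaction energy and allow 0.8 kcal/mol, that range's farthest reach from its median; what the margin covers is the correction's spread, not the error of a reaction energy. Worked on this step, the rule by the count of molecules gives 13.4 kcal/mol; computed: 12.9 kcal/mol; 0.5 kcal/mol apart, inside the count's margin of 1.4 kcal/mol. With the class's median instead, 17.2 kcal/mol less 3.8 kcal/mol makes 13.4 kcal/mol, 0.5 kcal/mol away from the computed 12.9 kcal/mol, inside the class's margin of 0.8 kcal/mol; of the two rules neither lands nearer.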